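What does the step `COC[N:4]=[N+:6]=[N-:8].CC(=O)N[C:9](C)=[CH2:1]>>COC[N:4]1[N:6]=[N:8][CH2:1][C@:9]1(C)NC(C)=O` cost in energy, how long are its two new bonds at the transition state, and where on the path does that transition state stand?

The forecaster reasoned that the lone pair of the amide nitrogen on C9 would push electron density onto the terminal methylene carbon C1. As drawn, from left to right, this step is a 1,3-dipolar cycloaddition of an azide to an alkene. Partner A is `COC[N:4]=[N+:6]=[N-:8]`, which bears N4, N6 and N8, and partner B is `[CH2:1]=[C:9](C)NC(C)=O`, which bears C1 and C9. N4 carries the methoxymethyl group, C9 carries a methyl group and the acetamido nitrogen, and C1 is the methylene end. The bonds N4-C9 and N8-C1 form, C9-C1 and N4-N6 each drop to a single bond, and the product is a five-membered ring.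

The forecaster judged N8 to be the electrophilic end of partner A and N4 to be its nucleophilic end. It reasoned that the main orbital interaction would pair the nucleophilic C1 with N8. The forecaster expected N8-C1 to be the tighter of the two contacts at the transition state. It reasoned that N4-C9 would stay long because C9 would be the less nucleophilic carbon toward N4. The forecaster argued that partner A would have to bend and that partner B would have to pyramidalize. It thought that the amide nitrogen would help somewhat by raising the donor orbital of partner B. The forecaster assumed that the barrier from the complex would also include the loss of the complex's stabilization. The forecaster concluded that one partly formed bond and one long bond with distortion already present would make the transition state central.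

Two pairs of frontier orbitals can meet across partner A and partner B, and the calculation compares them. The gap from the HOMO of partner A to the LUMO of partner B at B3LYP-D3(BJ)/def2-SVP, 7.3 eV, is larger than the gap from the HOMO of partner B to the LUMO of partner A at B3LYP-D3(BJ)/def2-SVP, 5.2 eV. The path has a single stage, and the saddle point carries a single imaginary frequency of 380i cm-1.

Next comes the geometry of that saddle point, one new bond at a time. The contact between the terminal nitrogen N8 and the methylene carbon shows N8-C1 at 2.06 Å at the transition state. The forecast of 2.12 Å for N8-C1 was 0.06 Å too long, which counts as a hit. The contact between N4 and the carbon bearing the amide nitrogen shows N4-C9 at 2.27 Å. The forecast of 2.50 Å for N4-C9 was 0.23 Å too long. The finished ring has N8-C1 at 1.47 Å at the product end of the path and N4-C9 at 1.48 Å.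

How high is the climb to this saddle point? Here the level is ωB97M-V/def2-TZVP//B3LYP-D3(BJ)/def2-SVP in the gas phase, energies are told in electronic energy and a barrier is measured from the complex of the two partners, save where something else is named. On the geometries optimised at B3LYP-D3(BJ)/def2-SVP, the saddle point's and those of the minima on both sides, the barrier in electronic energy above the complex of the two partners in the gas phase comes to 19.7 kcal/mol at B3LYP-D3(BJ)/def2-SVP, 22.0 kcal/mol at B3LYP/6-31G(d), 21.8 kcal/mol at PBE0-D3(BJ)/def2-TZVP, 23.5 kcal/mol at ωB97X-D/def2-SVP and 24.8 kcal/mol at ωB97M-V/def2-TZVP. The blind forecast of 19.0 kcal/mol for the barrier in electronic energy above the complex of the two partners at ωB97M-V/def2-TZVP//B3LYP-D3(BJ)/def2-SVP in the gas phase was 5.8 kcal/mol too low. For the step as a whole, the calculation reports a reaction energy that comes to -26.9 kcal/mol between the minima at the two ends of the path, in electronic energy at ωB97M-V/def2-TZVP//B3LYP-D3(BJ)/def2-SVP in the gas phase.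

How far have the bonds come at the saddle point? Charges are IAO charges and bond orders are Wiberg bond orders in the IAO basis, at B3LYP-D3(BJ)/def2-SVP. There the new bonds stand as N8-C1 with a bond order of 0.42 at the transition state and N4-C9 with a bond order of 0.25. The bonds of the azide chain and of the alkene stand as N4-N6 with a bond order of 1.38, C9-C1 with a bond order of 1.46 and N6-N8 with a bond order of 2.07. In the motion across the saddle point, N8-C1 makes up 66% of the stretching of the two forming bonds in the imaginary mode, and N4-C9 makes up 34% of the stretching of the two forming bonds in the imaginary mode. The calculation assigns the step a synchronicity of 0.78 at the transition state. In terms of progress, N8-C1 stands at 41% of its change in bond order at the transition state, and N4-C9 stands at 26% of its change in bond order. The two forming bonds have made 34% of their change in bond order on average. The blind forecast that the transition state would be central does not hold: this is an early transition state.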